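The bonds to be made and broken, named by their atom labels, are read from the reaction as drawn: `C[Si](C)(C)c1cc[c:3](-[c:6]2[n:4][o:8][c:9](=O)[o:7]2)cc1>>C[Si](C)(C)c1cc[c:3]([N:4]=[C:6]=[O:7])cc1.O=[C:9]=[O:8]`.

As drawn, from left to right, this step is a loss of carbon dioxide from a dioxazolone to an isocyanate (the Lossen type).

C3-N4 is the one new bond, and C3-C6, N4-O8 and C9-O7 are lost. The left side is a single molecule: a benzene ring with two substituents para to each other, a trimethylsilyl group and a five-membered heterocycle of one nitrogen, two oxygens and two carbons. C3 is the benzene ring carbon that bears the heterocycle, and the silicon stands on the ring carbon para to it. Within the heterocycle, C6 is the carbon joined to C3, and it is bonded to N4 and O7. N4 is bonded to O8, and C9 is bonded to both O8 and O7. C9 also carries a carbonyl oxygen outside the ring, an atom with no label.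

The right side holds two molecules. Cutting N4-O8 and C9-O7 divides the heterocycle into two pieces: N4, C6 and O7 in one, O8 and C9 in the other. The isocyanate is the larger of the two molecules, and in it the benzene ring carbon C3 carries nitrogen, with a chain that runs from N4 through C6 to O7. C6-O7 rises to a double bond. Carbon dioxide is the other molecule, built from C9, O8 and the unlabelled oxygen, and O8-C9 rises to a double bond. Every atom of the left side is found on the right, and no further reagent is drawn.

A reaction energy here is the product side's energy less the reactant side's, taken between the separate, relaxed molecules of the two sides; the class is one in which one molecule becomes two; the geometries, the harmonic frequencies and the energies all come from one level, B3LYP-D3(BJ)/def2-SVP in the gas phase; 298.15 K, every species an ideal gas at 1 atm.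

This step has an electronic reaction energy of -40.9 kcal/mol; in free energy it stands at -55.2 kcal/mol: a correction of -14.3 kcal/mol.

One molecule ends as two, so vibration has turned into free motion: the entropy term alone comes to -12.9 kcal/mol; zero-point energy and thermal enthalpy make up the other -1.4 kcal/mol of the correction.

Over 8,144 computed steps of every class in which one molecule becomes two (up to 24 non-hydrogen atoms), -15.1 kcal/mol is the median correction, and from -17.1 kcal/mol to -13.3 kcal/mol lie four in five; for a similar step of a class not counted here: take 15.1 kcal/mol off its electronic reaction energy; margin 2.0 kcal/mol. That margin comes from the steps counted, most of which lose a small molecule, and does not hold for every class: many steps that split a molecule take off about 18 kcal/mol.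

The 256 steps counted for this class have their median correction at -14.1 kcal/mol, and four in five of the corrections lie between -14.6 kcal/mol and -13.7 kcal/mol; this step lies inside that range.

The reaction energy in free energy of a further step of this class is estimated by its electronic reaction energy less 14.1 kcal/mol, the margin being 0.5 kcal/mol, that range's farthest reach from its median; the margins told here describe the correction's spread, not the reaction energy's accuracy.

For this step the coarser estimate is -56.0 kcal/mol, the computed value -55.2 kcal/mol: 0.8 kcal/mol away, inside the coarser rule's margin of 2.0 kcal/mol.

With the class known, -40.9 kcal/mol less 14.1 kcal/mol comes to -55.0 kcal/mol, which leaves 0.2 kcal/mol to the computed -55.2 kcal/mol, inside the class's margin of 0.5 kcal/mol; the nearer estimate is the class's.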